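What could the forecaster see, and what was kept from it? It had the two reactants, `CC1=[CH:1][N:3](O)C1` and `C[C:5]#[N:6]`, the product `CC1=[CH:1][N:6]=[C:5](C)[N:3](O)C1`, and the list of bonds that change. No number of the calculation was in its hands.

The drawn structures say this much to anyone. The first reactant is a four-membered ring in which N3, which bears a hydroxyl group, is bonded to C1. The second reactant is a nitrile with a methyl group on C5. In the product the ring has six members. N3-C5 forms, C1-N6 forms, and N3-C1 breaks. The reacting atoms N3, C1, N6 and C5 make a ring of four at the saddle point.

How high should the barrier be? The forecaster reasoned that a nitrile is a reluctant partner because its triple bond is strong and its nitrogen only weakly basic. It thought that the methyl group on C5 would add little activation. It expected the opening of the small ring and the making of a conjugated six-membered ring to help, but it judged that the insertion would still demand much distortion of both partners. The forecaster concluded that the barrier should be high.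

Where should the transition state lie? The forecaster argued that the triple bond must be partly broken while the ring bond is cleaved, so it expected a central transition state. It pictured C1-N6 as somewhat long there and N3-C1 as considerably stretched.

What has to be known first is the geometry. The calculation gives N3-C5 at 1.52 Å and C1-N6 at 2.04 Å and N3-C1 at 1.81 Å at the transition state. Of the two new bonds, N3-C5 at the transition state, 1.52 Å, is shorter than C1-N6, 2.04 Å.

Lengths of unlike bonds say only so much, and a count of bonding is the next thing to ask for. As to what that count means here, the bond orders are of Wiberg's kind, in the IAO basis and the charges are IAO charges, at B3LYP-D3(BJ)/def2-SVP on the data set's geometries. The calculation gives an N3-C5 bond order of 0.84 at the transition state and a C1-N6 bond order of 0.44. The ring bond that breaks shows an N3-C1 bond order of 0.59, and the nitrile bond shows a C5-N6 bond order of 2.04.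

How far has each bond come, set against its own full change? On the two new bonds: N3-C5 has made 71% of its change in bond order, and C1-N6 has made 39% of its change in bond order. For the ring bond, N3-C1 has made 46% of its change in bond order. Over the set, the three forming and breaking bonds have made 52% of their change in bond order on average. The calculation also gives a synchronicity of 0.81 at the transition state.

Where does the charge sit in the four-atom ring? The nitrile atoms appear as C5 with a charge of 0.17 e at the transition state and N6 with a charge of -0.40 e. The two ring atoms appear as C1 with a charge of -0.01 e and N3 with a charge of 0.05 e.

Now the energies, and with them the question of what kind they are. A convention is needed: unless something else is named, an energy here is an electronic energy at B3LYP-D3/TZVP in the gas phase, and a barrier is counted from the separate reactants, each as the data set optimised it on its own. The RGD1 data set reports no path followed from this saddle point at a DFT level; it assigned the saddle point to this reaction with a trained classifier; the energies, at B3LYP-D3/TZVP, are the set's own, and the bond orders and charges are ours, at B3LYP-D3(BJ)/def2-SVP on the set's geometries. The calculation gives a barrier of 63.1 kcal/mol in electronic energy at B3LYP-D3/TZVP in the gas phase (above the separate reactants, each as the data set optimised it on its own). What does the product side look like in energy? The calculation gives a -37.1 kcal/mol reaction energy in electronic energy at B3LYP-D3/TZVP in the gas phase (between the molecules of the two sides, each as the data set optimised it on its own). For the back reaction it gives a 100.2 kcal/mol reverse barrier in electronic energy at B3LYP-D3/TZVP in the gas phase (above the product as the data set optimised it on its own).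

What remains is to set each item beside its number. On the barrier: the blind forecast of 35.0 kcal/mol for the barrier in electronic energy at B3LYP-D3/TZVP in the gas phase (above the separate reactants, each as the data set optimised it on its own) was 28.1 kcal/mol too low. On the new bond between ring carbon and nitrile nitrogen: the blind forecast of 2.05 Å for C1-N6 at the transition state was 0.01 Å too long, which counts as a hit. On the ring bond: the forecast of 1.95 Å for N3-C1 was 0.14 Å too long, which counts as a hit. On the look of the saddle point: the blind forecast that the transition state would be central holds: this is a central transition state.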